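`C[C:5](C)=[N:2][N:7](C)[C:3](=O)O`

Bonds to sort out here: N2-C3 and N7-C3, in `C[C:5](C)=[N:2][N:7](C)[C:3](=O)O>>C[C:5](C)=[N+:2]([C:3](=O)O)[N-:7]C`. The steps of one class all share one pattern of changing bonds between the same elements; in this step a carbon-nitrogen bond forms and a carbon-nitrogen bond breaks; the members are steps that start from one molecule, taken from two public data sets and computed anew. In the steps of one class the same bonds change and the same ones share an atom; the members have at most 9 non-hydrogen atoms.

Start with the reactant, one neutral open-chain molecule. C5 carries two methyl groups and a double bond to N2. N2 has just two neighbours, C5 and N7. N7 has three: N2, a methyl group and C3. C3 is the carbon of a carboxylic acid group, with a doubly bonded oxygen and a hydroxyl group, and N7 is the only nitrogen on it. The two bonds in question are carbon-nitrogen single bonds as drawn, they share C3, and in the reactant their nitrogen ends, N2 and N7, are bonded directly to each other. The step starts from one molecule and ends in one molecule, and the carboxylic acid group changes its nitrogen: N2-C3 forms and N7-C3 breaks in the same step. What is new in the product is N2-C3 and a pair of formal charges: N2 now has three neighbours and bears a positive charge, and N7, with only N2 and its methyl group left, bears a negative charge.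

B3LYP-D3(BJ)/def2-SVP, gas phase, for energies, geometries and harmonic frequencies alike; in this class one molecule passes through the saddle point, and both barriers count from the minimum at the reactant end of the path. At absolute zero the vibrations still hold energy, the zero-point energy; its change up to the saddle point corrects the electronic barrier. The electronic barrier of this step, 54.8 kcal/mol, becomes 52.7 kcal/mol with zero-point energy: the correction amounts to -2.1 kcal/mol. Counted over 49 of the class's steps, the correction has a median of -2.2 kcal/mol; the middle four fifths reach from -3.1 kcal/mol to -1.4 kcal/mol; the step told here lies inside that range. For a further step of the class: its electronic barrier less 2.2 kcal/mol, margin 0.9 kcal/mol: enough in at least four of five counted steps. Here: 54.8 kcal/mol less 2.2 kcal/mol leaves 52.6 kcal/mol, against 52.7 kcal/mol computed: 0.1 kcal/mol apart, inside the margin.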